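`O=C1C=C(Br)C(=O)[CH:7]=[CH:9]1.C[C:10](=[O:1])[O:6][OH:8]>>O=C1C=C(Br)C(=O)[C@@H:7]2[C@H:9]1[O:8]2.C[C:10]([OH:1])=[O:6]`

`O=C1C=C(Br)C(=O)[CH:7]=[CH:9]1.FC(F)(F)[C:10](=[O:1])[O:6][OH:8]>>O=C1C=C(Br)C(=O)[C@@H:7]2[C@H:9]1[O:8]2.FC(F)(F)[C:10]([OH:1])=[O:6]`

Read from left to right, both reactions drawn here are of one class: each is an epoxidation of an alkene by a peracid (the Prilezhaev reaction).

The alkene partner stays the same in both reactions: `O=C1[CH:9]=[CH:7]C(=O)C(Br)=C1`, a bromobenzoquinone, which is a six-membered ring with two ketone carbonyls and two carbon-carbon double bonds. One of those double bonds carries the bromine. The other, C9-C7, carries only hydrogens, and it is the one that reacts.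

The bond changes are also the same in both. The peracid's end oxygen O8, which holds H8, is the atom handed over to the alkene: C9-O8 and C7-O8 form, O8-O6 breaks, and C9-C7 drops to a single bond. H8 moves across to the carbonyl oxygen of the peracid: O8-H8 breaks and H8-O1 forms. C10-O1 drops to a single bond, and O6-C10 rises to a double bond.

The one change lies in the peracid. The methyl member uses peracetic acid, `C[C:10](=[O:1])[O:6][OH:8]`, and the trifluoromethyl member uses trifluoroperacetic acid, `[O:1]=[C:10]([O:6][OH:8])C(F)(F)F`. The group sits on C10, the carbonyl carbon, right next to the reacting oxygens O1 and O6. C10 keeps the same three neighbours from start to finish: O1, O6 and the carbon of the group.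

Both reactions give the same epoxide, `O=C1C(Br)=CC(=O)[C@@H]2O[C@H]12`. Its six-membered ring now carries a three-membered epoxide ring and keeps the bromine-bearing double bond. The second product is acetic acid, `CC(=O)O`, in the methyl member and trifluoroacetic acid, `O=C(O)C(F)(F)F`, in the trifluoromethyl member.

The zero of both barriers is the separated molecules; the geometries come from B3LYP-D3(BJ)/def2-SVP for both levels; two barriers that lie 1.0 kcal/mol or less apart count as too close to call; the barriers are told in electronic energy, in the gas phase.

At M06-2X/def2-TZVP one finds a barrier of 34.2 kcal/mol for the methyl member and of 31.8 kcal/mol for the trifluoromethyl member: the trifluoromethyl member has the lower one, by 2.4 kcal/mol.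

At ωB97M-V/def2-TZVP, the methyl member has a barrier of 29.7 kcal/mol and the trifluoromethyl member one of 27.0 kcal/mol, a gap of 2.7 kcal/mol with the trifluoromethyl member as the lower.

From M06-2X/def2-TZVP to ωB97M-V/def2-TZVP the methyl member's barrier moves by -4.5 kcal/mol and the trifluoromethyl member's by -4.8 kcal/mol; the gap between the two, counted as the trifluoromethyl member's barrier less the methyl member's, changes from -2.4 kcal/mol to -2.7 kcal/mol, by 0.3 kcal/mol.

Taking the counted pairs of the class together, 570 pairs of 412 reactions, a gap moves by 0.2 kcal/mol in the median where a barrier moves by 4.1 kcal/mol (sizes alone), and by 0.5 kcal/mol or less in eight pairs of ten; among the 443 pairs with a called gap at M06-2X/def2-TZVP the order is the same at ωB97M-V/def2-TZVP for 422, the other way round for none and too close to call for 21; this pair is one of those counted.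

As for a further pair of this class, the gap at M06-2X/def2-TZVP stands for the gap at ωB97M-V/def2-TZVP, give or take 0.5 kcal/mol in eight cases of ten; the barriers themselves move at least twice as far: 4.1 kcal/mol in the median against 0.2 kcal/mol; these numbers leave aside how near either level comes to the truth.

The gap of this pair moves by 0.3 kcal/mol, which lies within the 0.5 kcal/mol of eight in ten; the pair's order holds: the trifluoromethyl member has the lower barrier at M06-2X/def2-TZVP and at ωB97M-V/def2-TZVP.

How often such an estimate holds was counted on some computed cases of the class; for further cases it may hold less often.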